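How far along its path does the saddle point lie in `CN1[CH2:9][CH:2]=[C:8](C2OCCO2)[CH2:3]1>>Cn1[cH:9][cH:2][c:8](C2OCCO2)[cH:3]1.[H][H]`, and where does that stand among steps of the same kind?

Let us begin with what the drawing gives you, before any energy comes in. The reactant, `CN1[CH2:9][CH:2]=[C:8](C2OCCO2)[CH2:3]1`, is a five-membered ring of four carbons and one nitrogen, and that nitrogen carries a methyl group. The reacting carbons are C9 and C3, and both are bonded directly to the ring nitrogen. Each is a methylene carbon: C9 holds H9 and one further hydrogen, and C3 holds H3 and one further hydrogen. Now look one atom along the ring from each. Next to C9 stands C2, a ring carbon that bears a single hydrogen of its own. Next to C3 stands C8, and C8 carries the one substituent on the ring carbons: a dioxolane ring, attached through its acetal carbon, the carbon between its two oxygens. C2 and C8 share the only carbon-carbon double bond of the reactant. The two reacting carbons therefore have different neighbours: C9 sits beside a carbon bearing hydrogen, and C3 beside the carbon bearing the dioxolane ring. On the other side of the arrow stand `Cn1ccc(C2OCCO2)c1`, a pyrrole that keeps both the methyl group and the dioxolane ring, and `[H][H]`, dihydrogen.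

As drawn, from left to right, this step is a loss of dihydrogen from a five-membered ring (a 1,4-elimination across the ring).

Here is the account of the bonds, atom by atom. C9 and C3 lie across the ring from each other, with the nitrogen alone on one way round and C2 and C8 on the other. Two bonds break, H9-C9 and C3-H3. One bond forms, H9-H3, and it joins the two departing hydrogens into the dihydrogen molecule. Inside the ring, C9-C2 gains double-bond character. C8-C3 gains double-bond character as well. C2-C8, the double bond of the reactant, drops to a single bond. The methyl group and the dioxolane ring are drawn unchanged on both sides of the arrow, on the same atoms.

At B3LYP-D3(BJ)/def2-SVP in the gas phase: electronic energies, counted from the minimum at the reactant end of the path; a bond's progress is the share made of its change in Wiberg bond order between the path's two ends. The step has a barrier of 46.5 kcal/mol and a reaction energy of +2.8 kcal/mol. The saddle point has H9-H3 at 1.11 Å (bond order 0.40), H9-C9 at 1.51 Å (bond order 0.47) and C3-H3 at 1.49 Å (bond order 0.48). There the three forming and breaking bonds have come 45% of their way on the mean; in its class, 128 steps computed alike, the median is 47% and eight of ten lie between 45% and 55%: this step lies at the lower edge of that span, within a point of its end. Of these steps the half with a reaction energy of +10.1 kcal/mol or under has its saddle points at a median of 45%, the other half at 48%: in this class the bonds have come less far at the saddle points of the less uphill steps; this step is of the less uphill half. Three classes, computed alike and ordered by their median reaction energies, each with that median and, behind it, the median of how far the bonds have come at its saddle points: an intramolecular Diels-Alder reaction, 166 steps: -36.3 kcal/mol, 35%; a ring closure of an alpha-diazoimine to a 1,2,3-triazole, 54 steps: -22.4 kcal/mol, 20%; this step's class, 128 steps: +10.1 kcal/mol, 47%. Eight of ten or more of the steps of this step's class keep within 8 points of its median; allow for as much on a next step of the class; less far the less uphill that next step is.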